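`C[S@+:1]([CH2-:6])[CH2:2][CH:9](c1ccco1)c1ccco1`

Student: What changes in this elimination when the two 2-furyl groups on C9 are replaced by two cyclopropyl groups?

Tutor: Start with what stays the same in both reactions. Each reactant has a positively charged sulfur, S1, carrying a methyl group, a negatively charged methylene end, C6, and a methylene, C2, that leads to C9. C9 holds one hydrogen, H9, besides its two groups. Here is the 2-furyl reaction as drawn: `C[S@+:1]([CH2-:6])[CH2:2][CH:9](c1ccco1)c1ccco1>>C[S:1][CH3:6].c1coc([C:9](c2ccco2)=[CH2:2])c1`. Here is the cyclopropyl one: `C[S@@+:1]([CH2-:6])[CH2:2][CH:9](C1CC1)C1CC1>>C[S:1][CH3:6].C1CC1[C:9](C1CC1)=[CH2:2]`. In both, H9-C6 forms, H9-C9 breaks, C2-S1 breaks, and C9-C2 rises to a double bond.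

The groups that differ sit directly on C9, an atom that loses a bond. So two questions are open. How high is the barrier with each group? And does the change show up only at C9, or does it reach C2-S1, one atom on?

Energies first: barriers are counted from the reactant at its lowest located minimum; unless something else is named they are given in electronic energy, in the gas phase, at ωB97M-V/def2-TZVP//B3LYP-D3(BJ)/def2-SVP. With the groups swapped, the calculation finds that from the 2-furyl member to the cyclopropyl member the barrier in electronic energy above the reactant at its lowest located minimum at ωB97M-V/def2-TZVP//B3LYP-D3(BJ)/def2-SVP in the gas phase goes up by 10.4 kcal/mol, from 9.6 kcal/mol to 20.0 kcal/mol.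

Now look at the two transition states, bond by bond. By bond order is meant the Wiberg bond order in the IAO basis, by charge the IAO charge, at B3LYP-D3(BJ)/def2-SVP. Begin at C9, where the groups sit: what has happened to the two bonds of H9? The two members are about the same in the share of its change in bond order that H9-C6 has made, the share of its change in bond order that H9-C9 has made and the charge on C2, all at the transition state. Within each member, H9-C9 and H9-C6 are about equally far along at the transition state of the 2-furyl member, and H9-C9 and H9-C6 are about equally far along at the transition state of the cyclopropyl member.

The next bond to ask about is C2-S1. The share of its change in bond order that C2-S1 has made at the transition state of the 2-furyl member, 20%, is smaller than that at the transition state of the cyclopropyl member, 50%. At the transition state of the cyclopropyl member, H9-C6 is less advanced than C2-S1, and at the transition state of the cyclopropyl member, H9-C9 is less advanced than C2-S1. On the position of the saddle point along the path, the transition state is early in both members.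

What about the charges on the atoms that H9 travels between? The charge on C9 at the transition state of the 2-furyl member, -0.15 e, is more negative than that at the transition state of the cyclopropyl member, -0.10 e, and the charge on H9 at the transition state of the 2-furyl member, 0.15 e, is more positive than that at the transition state of the cyclopropyl member, 0.12 e. At the receiving end, the charge on C6 at the transition state of the 2-furyl member, -0.66 e, is more negative than that at the transition state of the cyclopropyl member, -0.63 e.

Where does each step end? By the calculation, the reaction energy in electronic energy between the separate, relaxed molecules of the two sides at ωB97M-V/def2-TZVP//B3LYP-D3(BJ)/def2-SVP in the gas phase for the cyclopropyl member, -28.6 kcal/mol, is higher than that for the 2-furyl member, -35.6 kcal/mol.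

Now turn to the sulfur atom S1, positively charged as drawn. The charge on S1 at the transition state of the cyclopropyl member, 0.46 e, is more negative than that at the transition state of the 2-furyl member, 0.57 e.

Does the charge on S1 at the transition state go with the barrier here?

In this pair the lower barrier in electronic energy above the reactant at its lowest located minimum at ωB97M-V/def2-TZVP//B3LYP-D3(BJ)/def2-SVP in the gas phase goes with the more positive charge on S1 at the transition state.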